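What has to be known before a barrier means anything? Start with the drawing: `CCOC(=O)/[C:5](C)=[S+:9]/[O-:4].FC(F)(F)[C:1]#[CH:8]>>CCOC(=O)[C@:5]1(C)[S:9][O:4][C:1](C(F)(F)F)=[CH:8]1`. C5 carries a methyl group and the ester group, and it is double-bonded to S9, which bears O4; S9 is drawn with a positive charge and O4 with a negative one. In the other molecule C1 carries the trifluoromethyl group and C8 carries one hydrogen. Two bonds form, C5-C8 and O4-C1. C5-S9 drops to a single bond, and C8-C1 is drawn triple in the alkyne and double in the product. The product holds a ring of five atoms: C5, S9, O4, C1 and C8.

As drawn, from left to right, this step is a 1,3-dipolar cycloaddition of a sulfine (a thiocarbonyl oxide) to an alkyne. This sulfine has two forms, and this step starts from the one with the larger group on carbon across from the oxygen; its barrier and reaction energy count from that form alone.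

The drawing gives no height, and a careful reader asks three things of any height quoted. From what point is it counted? Does it stay put under a change of method on the same geometries? What does a solvent model do to it?

Every number needs its terms: the level is ωB97M-V/def2-TZVP//B3LYP-D3(BJ)/def2-SVP in the gas phase, the energies are given in electronic energy and a barrier is counted from the separated molecules, unless something else is named. For this saddle point the calculation gives a barrier of 22.6 kcal/mol at ωB97M-V/def2-TZVP//B3LYP-D3(BJ)/def2-SVP in the gas phase, in electronic energy, above the separated molecules.

Now the zero. Two separated molecules are one starting point; the complex that they form at the reactant end of the path is another. How high is the same saddle point above that minimum? It has a barrier of 26.9 kcal/mol at ωB97M-V/def2-TZVP//B3LYP-D3(BJ)/def2-SVP in the gas phase, in electronic energy, above the complex of the two partners. How far apart do the two zeros lie on the method of the geometry? Counted from the complex of the two partners the barrier in electronic energy at B3LYP-D3(BJ)/def2-SVP in the gas phase is 6.4 kcal/mol higher than counted from the separated molecules. Keep basis-set superposition in mind: with a double-zeta basis, partners that sit close use each other's basis functions, so the complex and the saddle point both come out a few kcal/mol too low relative to the separated molecules.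

What happens when the method changes and the geometries stay? The barrier in electronic energy above the separated molecules in the gas phase, always with the saddle point and the minima on both sides as optimised at B3LYP-D3(BJ)/def2-SVP, comes to 13.3 kcal/mol at B3LYP-D3(BJ)/def2-SVP, 20.7 kcal/mol at B3LYP/6-31G(d), 18.0 kcal/mol at ωB97X-D/def2-SVP, 26.2 kcal/mol at ωB97X-D/def2-TZVP and 22.6 kcal/mol at ωB97M-V/def2-TZVP. Now the shift for each method, one at a time. Going from B3LYP-D3(BJ)/def2-SVP to B3LYP/6-31G(d)//B3LYP-D3(BJ)/def2-SVP, in electronic energy in the gas phase, raises the barrier, counted from the separated molecules, by 7.4 kcal/mol. Next, going from B3LYP-D3(BJ)/def2-SVP to ωB97X-D/def2-SVP//B3LYP-D3(BJ)/def2-SVP, in electronic energy in the gas phase, raises the barrier, counted from the separated molecules, by 4.7 kcal/mol. And going from B3LYP-D3(BJ)/def2-SVP to ωB97X-D/def2-TZVP//B3LYP-D3(BJ)/def2-SVP, in electronic energy in the gas phase, raises the barrier, counted from the separated molecules, by 12.9 kcal/mol.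

What happens to the barrier once a solvent model surrounds the molecules? At B3LYP-D3(BJ)/def2-SVP, in electronic energy, a conductor-like polarizable continuum model of acetonitrile in place of the gas phase raises the barrier, counted from the separated molecules, by 1.5 kcal/mol. With the other model of that solvent, at B3LYP-D3(BJ)/def2-SVP, in electronic energy, the SMD (solvation model based on density) continuum model of acetonitrile in place of the gas phase moves the barrier, counted from the separated molecules, by 0.6 kcal/mol: the two values count as about the same. Turning to the second solvent, at B3LYP-D3(BJ)/def2-SVP, in electronic energy, a conductor-like polarizable continuum model of toluene in place of the gas phase moves the barrier, counted from the separated molecules, by 0.9 kcal/mol: the two values count as about the same. With its other model, at B3LYP-D3(BJ)/def2-SVP, in electronic energy, the SMD (solvation model based on density) continuum model of toluene in place of the gas phase moves the barrier, counted from the separated molecules, by 0.6 kcal/mol: the two values count as about the same.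

Where does the step lead? The path shows a -55.9 kcal/mol reaction energy at B3LYP-D3(BJ)/def2-SVP in the gas phase, in electronic energy, between the minima at the two ends of the path. The step has a -48.7 kcal/mol reaction energy at ωB97M-V/def2-TZVP//B3LYP-D3(BJ)/def2-SVP in the gas phase, in electronic energy, between the minima at the two ends of the path.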